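I look at the groups before anything else. The reaction as drawn is `Cl/[CH:4]=[CH:2]/[CH:5]=[CH2:1].C[C:7](C)=[CH:3]C=O>>C[C:7]1(C)[CH2:1][CH:5]=[CH:2][C@@H:4](Cl)[C@@H:3]1C=O`. C4 carries the chlorine and sits at one end of a chain of four carbons. C1 sits at the other end and is a bare methylene end. C3 carries the formyl group. C7 carries two methyl groups. The step drawn here, read from left to right, is a Diels-Alder reaction. C1-C7 forms. C4-C3 forms. Those two new bonds close a ring of six carbons. C5-C2 rises to a double bond. C1-C5 drops to a single bond. C2-C4 drops to a single bond. C7-C3 drops to a single bond. The transition state I follow is exo, with the formyl group s-cis to the reacting C7-C3 double bond.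

How high should the barrier be? The forecaster reasoned that the conjugated aldehyde would lower it. It expected the two methyl groups on C7 to raise it, since a quaternary center would have to be built there. The forecaster judged the chlorine a weak donor and expected ordinary reactivity from the open-chain diene. How far down should the step go? The forecaster reasoned that two pi bonds becoming two sigma bonds would release a great deal of energy. It expected the quaternary center and the adjacent chlorine and formyl groups to reduce that gain somewhat. It still expected a quite exothermic reaction.

Time for a number. Energies are given in electronic energy at ωB97M-V/def2-TZVP//B3LYP-D3(BJ)/def2-SVP in the gas phase and a barrier is counted from the separated molecules, unless something else is named. The calculation gives a barrier of 20.9 kcal/mol above the separated molecules, in electronic energy at ωB97M-V/def2-TZVP//B3LYP-D3(BJ)/def2-SVP in the gas phase. The blind forecast of 24.0 kcal/mol for the barrier in electronic energy above the separated molecules at ωB97M-V/def2-TZVP//B3LYP-D3(BJ)/def2-SVP in the gas phase proved 3.1 kcal/mol too high.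

Now I walk through the kinds of energy. Zero-point energy is the vibrational energy that a molecule keeps even at absolute zero. With that term included, I reach a barrier of 23.1 kcal/mol above the separated molecules, in electronic energy with zero-point energy at ωB97M-V/def2-TZVP//B3LYP-D3(BJ)/def2-SVP in the gas phase. Enthalpy comes next, with a barrier of 22.0 kcal/mol above the separated molecules, in enthalpy at ωB97M-V/def2-TZVP//B3LYP-D3(BJ)/def2-SVP in the gas phase. Then I pass to free energy and meet a barrier of 37.1 kcal/mol above the separated molecules, in free energy (harmonic, 1 atm) at ωB97M-V/def2-TZVP//B3LYP-D3(BJ)/def2-SVP in the gas phase. A different treatment of the low modes brings me to a barrier of 37.5 kcal/mol above the separated molecules, in free energy (low modes after Grimme, 1 atm) at ωB97M-V/def2-TZVP//B3LYP-D3(BJ)/def2-SVP in the gas phase. Now I change the standard state. With the harmonic treatment I have a barrier of 35.2 kcal/mol above the separated molecules, in free energy (harmonic, 1 M) at ωB97M-V/def2-TZVP//B3LYP-D3(BJ)/def2-SVP in the gas phase. With the low-mode treatment I land on a barrier of 35.6 kcal/mol above the separated molecules, in free energy (low modes after Grimme, 1 M) at ωB97M-V/def2-TZVP//B3LYP-D3(BJ)/def2-SVP in the gas phase.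

Now the method. I keep the same geometries and swap the functional and the basis. With the saddle point and the minima on both sides kept as optimised at B3LYP-D3(BJ)/def2-SVP, the barrier in electronic energy above the separated molecules in the gas phase comes to 14.7 kcal/mol at B3LYP-D3(BJ)/def2-SVP, 13.0 kcal/mol at PBE0-D3(BJ)/def2-SVP, 20.2 kcal/mol at ωB97X-D/6-311+G(d,p), 19.0 kcal/mol at ωB97X-D/def2-SVP and 20.9 kcal/mol at ωB97M-V/def2-TZVP. I take two of the shifts one at a time. From B3LYP-D3(BJ)/def2-SVP to PBE0-D3(BJ)/def2-SVP//B3LYP-D3(BJ)/def2-SVP the barrier, counted from the separated molecules, falls by 1.7 kcal/mol; both barriers are in electronic energy in the gas phase. Next, from B3LYP-D3(BJ)/def2-SVP to ωB97X-D/6-311+G(d,p)//B3LYP-D3(BJ)/def2-SVP the barrier, counted from the separated molecules, rises by 5.5 kcal/mol; both barriers are in electronic energy in the gas phase.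

The surroundings come last. I place the molecules in a continuum. Going from the gas phase to a conductor-like polarizable continuum model of toluene at B3LYP-D3(BJ)/def2-SVP, in electronic energy, moves the barrier, counted from the separated molecules, by 0.7 kcal/mol: the two values count as about the same. Then, going from the gas phase to a conductor-like polarizable continuum model of acetonitrile at B3LYP-D3(BJ)/def2-SVP, in electronic energy, raises the barrier, counted from the separated molecules, by 1.3 kcal/mol.

That leaves the ring at the end of the path. I find a reaction energy that comes to -38.6 kcal/mol between the minima at the two ends of the path, in electronic energy at ωB97M-V/def2-TZVP//B3LYP-D3(BJ)/def2-SVP in the gas phase. The step shows a reaction energy that comes to -43.1 kcal/mol between the separate, relaxed molecules of the two sides, in electronic energy at ωB97M-V/def2-TZVP//B3LYP-D3(BJ)/def2-SVP in the gas phase. The blind forecast of -30.0 kcal/mol for the reaction energy in electronic energy between the separate, relaxed molecules of the two sides at ωB97M-V/def2-TZVP//B3LYP-D3(BJ)/def2-SVP in the gas phase proved 13.1 kcal/mol too high.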